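The acetyl(methyl)amino member is `C=C[N:3]=[N+:1]=[N-:5].CC(=O)N(C)C[C:9]#[CH:4]>>C=C[n:3]1[n:1][n:5][c:9](CN(C)C(C)=O)[cH:4]1`, and the acetoxymethyl member is `C=C[N:3]=[N+:1]=[N-:5].CC(=O)OCC[C:9]#[CH:4]>>C=C[n:3]1[n:1][n:5][c:9](CCOC(C)=O)[cH:4]1`. The pair shown is made of two reactions of a single class: from left to right as drawn, a 1,3-dipolar cycloaddition of an azide to an alkyne each time.

Same in both members: the left-hand side is two molecules, vinyl azide and a terminal alkyne. In the azide the vinyl group is on N3, and the nitrogen chain runs N3, N1, N5. In the alkyne a triple bond joins C9 to C4, and C4 carries the hydrogen. The right-hand side is one molecule, with a five-membered ring of three nitrogens and two carbons. New on that side: N3-C4 and N5-C9, two bonds that close the ring, whose atoms run N3, N1, N5, C9, C4. Gone: the triple bond between C4 and C9; those two atoms are neighbours in the ring now.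

Now the one thing that differs. C9 carries a methylene in both members, as alkyne carbon on the left and as ring carbon on the right. On that methylene sits the changed group: acetyl(methyl)amino, attached through its nitrogen, in the acetyl(methyl)amino member; acetoxymethyl, attached through its own methylene carbon, in the acetoxymethyl member. Each group sits one methylene away from C9, on both sides of the arrow.

Both reaction energies are defined alike: the difference between the separate, relaxed molecules of the two sides, with the left-hand side subtracted; neither the kind of energy nor the medium changes: each number is an electronic reaction energy in the gas phase; reaction energies are ranked with their signs, the more negative being the lower, and not ranked at 1.0 kcal/mol or less apart; the same structures, those optimised at B3LYP-D3(BJ)/def2-SVP, are used at both levels. At M06-2X/def2-TZVP the reaction energy of the acetyl(methyl)amino member is -73.1 kcal/mol and that of the acetoxymethyl member -69.2 kcal/mol: a difference of 3.9 kcal/mol, and the acetyl(methyl)amino member lies lower. For the reaction energy at ωB97M-V/def2-TZVP the calculation returns -76.5 kcal/mol for the acetyl(methyl)amino member and -72.9 kcal/mol for the acetoxymethyl member; the difference comes to 3.6 kcal/mol, and the lower value belongs to the acetyl(methyl)amino member. The acetoxymethyl member's reaction energy less the acetyl(methyl)amino member's equals the energy of an exchange on paper, in which the acetoxymethyl member's reaction runs forwards and the acetyl(methyl)amino member's backwards. The shifts from M06-2X/def2-TZVP to ωB97M-V/def2-TZVP are -3.4 kcal/mol (the acetyl(methyl)amino member) and -3.7 kcal/mol (the acetoxymethyl member); with its sign, the difference is +3.9 kcal/mol before and +3.6 kcal/mol after the change, 0.3 kcal/mol apart. Within the class (420 counted pairs from 327 reactions), signs aside, the median is 3.4 kcal/mol for a reaction energy's shift and 0.2 kcal/mol for a difference's change, and 0.4 kcal/mol bounds the change in eight pairs out of ten; ranking is possible at M06-2X/def2-TZVP for 291 pairs: at ωB97M-V/def2-TZVP the ranking comes out the same in 268, opposite in none, too close to call in 23; this pair was itself counted. If a further pair from the class is to be judged, estimate the difference at ωB97M-V/def2-TZVP by the one at M06-2X/def2-TZVP; eight times out of ten the two lie within 0.4 kcal/mol; the ranking is kept in 268 of 291 ranked pairs; single reaction energies are shifted at least twice as much, 3.4 kcal/mol against 0.2 kcal/mol in the median; the counts compare one setting with the other and give no verdict on either level. In this pair the difference changes by 0.3 kcal/mol, within the rule's 0.4 kcal/mol; at M06-2X/def2-TZVP as at ωB97M-V/def2-TZVP, the lower reaction energy belongs to the acetyl(methyl)amino member.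

How often such an estimate holds was counted on some computed cases of the class; for further cases it may hold less often.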